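`N#CCC(=O)[N:1]=[S@@:7](c1ccccc1)[CH2:8][CH3:4]`

Sulfur S7 carries three groups: a phenyl ring, an ethyl chain attached through C8, and N1 by a double bond. N1 in turn bears a carbonyl carbon, and that carbon carries a methylene group capped by a cyano group. The ethyl chain ends in C4, a methyl carbon, and H4 is one of its three hydrogens.

The step as drawn is `N#CCC(=O)[N:1]=[S@@:7](c1ccccc1)[CH2:8][CH3:4]>>[CH2:4]=[CH2:8].N#CCC(=O)[NH:1][S:7]c1ccccc1`.

The step drawn here, read from left to right, is a syn elimination of a sulfilimine over five centres, the nitrogen taking the beta hydrogen, giving an alkene and a sulfenamide.

Setting the two sides against each other settles what has to change. H4-C4 breaks, C8-S7 breaks, and H4-N1 forms. C4-C8 rises to a double bond and leaves as the alkene, and N1-S7 drops to a single bond, while the sulfur keeps its phenyl ring and stays bonded to N1, which now holds the former H4.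

How high does the saddle point of this change stand? And when someone says "the barrier", which number is meant? One convention comes ahead of any value: unless the sentence names something else, read every energy as electronic energy at ωB97M-V/def2-TZVP on geometries from B3LYP-D3(BJ)/def2-SVP in the gas phase and every barrier as measured from the reactant at its lowest located minimum. On that footing, the step has a barrier of 36.2 kcal/mol at ωB97M-V/def2-TZVP//B3LYP-D3(BJ)/def2-SVP in the gas phase, in electronic energy, above the reactant at its lowest located minimum.

That value treats the nuclei as standing still, so what becomes of it once they vibrate? Zero-point energy is the energy of vibration that every molecule retains even at absolute zero. With that term included for the reactant and the saddle point, the step has a barrier of 32.6 kcal/mol at ωB97M-V/def2-TZVP//B3LYP-D3(BJ)/def2-SVP in the gas phase, in electronic energy with zero-point energy, above the reactant at its lowest located minimum.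

Where does the number stand when the thermal terms of enthalpy are included as well? The calculation places the step at a barrier of 32.3 kcal/mol at ωB97M-V/def2-TZVP//B3LYP-D3(BJ)/def2-SVP in the gas phase, in enthalpy, above the reactant at its lowest located minimum.

What remains once the energy quoted is free energy? The plain treatment of the vibrations brings a barrier of 32.9 kcal/mol at ωB97M-V/def2-TZVP//B3LYP-D3(BJ)/def2-SVP in the gas phase, in free energy (harmonic, 1 atm), above the reactant at its lowest located minimum.

Free energy leaves two choices open. How are the low modes handled? With the treatment of these modes changed, the step shows a barrier of 32.9 kcal/mol at ωB97M-V/def2-TZVP//B3LYP-D3(BJ)/def2-SVP in the gas phase, in free energy (low modes after Grimme, 1 atm), above the reactant at its lowest located minimum.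

Which standard state is used? With the other standard state and the harmonic treatment, the step carries a barrier of 32.9 kcal/mol at ωB97M-V/def2-TZVP//B3LYP-D3(BJ)/def2-SVP in the gas phase, in free energy (harmonic, 1 M), above the reactant at its lowest located minimum. With that standard state and the changed treatment of the low modes, the step carries a barrier of 32.9 kcal/mol at ωB97M-V/def2-TZVP//B3LYP-D3(BJ)/def2-SVP in the gas phase, in free energy (low modes after Grimme, 1 M), above the reactant at its lowest located minimum.

Where does the step lead, once the alkene and the sulfenamide stand apart at the end of the path?

The path has a -13.2 kcal/mol reaction energy at B3LYP-D3(BJ)/def2-SVP in the gas phase, in electronic energy, between the minima at the two ends of the path.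

The step has a -7.2 kcal/mol reaction energy at ωB97M-V/def2-TZVP//B3LYP-D3(BJ)/def2-SVP in the gas phase, in electronic energy, between the minima at the two ends of the path.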